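`[CH2:2]=[N+:7]=[N-:4].CCN(C)[C:3]#[N:6]>>CCN(C)[C:3]1=[N:6][N:4]=[N:7][CH2:2]1`

`[CH2:2]=[N+:7]=[N-:4].CN(c1ccccc1)[C:3]#[N:6]>>CN(c1ccccc1)[C:3]1=[N:6][N:4]=[N:7][CH2:2]1`

Read from left to right, both reactions drawn here are of one class: each is a 1,3-dipolar cycloaddition of a diazo compound to a cyano group.

The single change between the two: the ethyl member has an ethyl group on the amine nitrogen of its cyano partner, and the phenyl member has a phenyl group there. Everything else in the drawings is shared. In both members the diazo compound is diazomethane, a chain of three atoms: the methylene carbon C2, the central N7 with the formal positive charge, and the terminal N4 with the formal negative charge. In the partner, C3 is triple-bonded to N6 and attached to the amine nitrogen, which also bears a methyl group. Two bonds form, C2-C3 and N4-N6, and no bond breaks outright as drawn. C2-N7 drops to a single bond and C3-N6 drops to a double bond, while N7-N4 is drawn double on both sides. The changed group is bonded to the amine nitrogen, and that nitrogen is next to the reacting carbon C3; the group itself sits on no atom that gains a bond. Each product is a five-membered ring of C2, C3, N6, N4 and N7, with C2 as a ring methylene and the amine nitrogen, carrying its methyl group and its ethyl or phenyl group, on C3.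

Both members' barriers are counted from the separated molecules; two barriers that lie 1.0 kcal/mol or less apart count as too close to call; the kind of energy and the medium stay the same throughout: electronic energy, in the gas phase; the geometries come from B3LYP-D3(BJ)/def2-SVP for both levels.

The barriers at M06-2X/def2-TZVP are 22.7 kcal/mol for the ethyl member and 24.9 kcal/mol for the phenyl member, a gap of 2.2 kcal/mol with the ethyl member as the lower.

The ethyl member comes to a barrier of 21.1 kcal/mol at ωB97M-V/def2-TZVP, the phenyl member to one of 22.7 kcal/mol: the ethyl member has the lower one, by 1.6 kcal/mol.

The ethyl member's barrier moves by -1.6 kcal/mol from M06-2X/def2-TZVP to ωB97M-V/def2-TZVP, the phenyl member's by -2.2 kcal/mol: the gap (the phenyl member's barrier less the ethyl member's) goes from +2.2 kcal/mol to +1.6 kcal/mol and so moves by 0.6 kcal/mol.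

Across 47 counted pairs of 39 reactions in this class, the same change of level moves a barrier by 1.3 kcal/mol in the median and a pair's gap by 0.4 kcal/mol, sizes without sign; eight of ten gaps move by 1.2 kcal/mol or less; 37 of the pairs have a gap that is called at M06-2X/def2-TZVP: at ωB97M-V/def2-TZVP the order is kept in 35 of these, turned round in none and too close to call in 2; the count holds this pair too.

If a further pair of this class is in question, take the gap at M06-2X/def2-TZVP as the estimate of the gap at ωB97M-V/def2-TZVP, usually to within 1.2 kcal/mol; a barrier by itself moves by 1.3 kcal/mol in the median, at least twice as far as a gap (0.4 kcal/mol); what is counted is how the change of level carries through a pair, not the error of either level.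

With 0.6 kcal/mol, the move of this pair's gap lies within the 1.2 kcal/mol that eight of ten keep; the pair's order holds: the ethyl member has the lower barrier at M06-2X/def2-TZVP and at ωB97M-V/def2-TZVP.

How often such an estimate holds was counted on some computed cases of the class; for further cases it may hold less often.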